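`Brc1ccc([C@@H:6]([CH:5]=[CH2:1])[S:3][C:4]#[N:7])cc1`

The bonds to account for are N7-C1, which forms, and S3-C6, which breaks, in `Brc1ccc([C@@H:6]([CH:5]=[CH2:1])[S:3][C:4]#[N:7])cc1>>Brc1ccc(/[CH:6]=[CH:5]/[CH2:1][N:7]=[C:4]=[S:3])cc1`. As drawn, from left to right, this step is a [3,3]-sigmatropic rearrangement of an allylic cyanate or thiocyanate to an isocyanate or isothiocyanate. What else has to change for those two bonds to trade places? The drawn structures answer that: C4-S3 rises to a double bond and N7-C4 drops to a double bond. C5-C1 drops to a single bond and C6-C5 rises to a double bond. The ring with the bromine stays on C6 throughout.

Where do these changes meet? At the saddle point the reacting atoms form a ring of six atoms: N7, C4, S3, C6, C5 and C1. That saddle point and the minima on both sides were optimised at B3LYP-D3(BJ)/def2-SVP in gas phase, and every other level is a single-point energy on those structures.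

Three things are open. How high is the barrier at the geometry's own level? What do the other levels give on the same structures? How far does each of them stand from the first number?

Energies are given in electronic energy at B3LYP-D3(BJ)/def2-SVP in the gas phase, unless something else is named, and a barrier is counted from the reactant at its lowest located minimum. For the geometry's own level the calculation finds a barrier of 11.9 kcal/mol above the reactant at its lowest located minimum, in electronic energy at B3LYP-D3(BJ)/def2-SVP in the gas phase. Now change the basis set alone. The same structures then carry a barrier of 11.0 kcal/mol above the reactant at its lowest located minimum, in electronic energy at B3LYP-D3(BJ)/6-31G(d)//B3LYP-D3(BJ)/def2-SVP in the gas phase. Next comes a different functional on that basis set. Here the saddle point stands at a barrier of 20.3 kcal/mol above the reactant at its lowest located minimum, in electronic energy at M06-2X/6-31G(d)//B3LYP-D3(BJ)/def2-SVP in the gas phase. A third functional returns to the first basis set. This last check yields a barrier of 20.4 kcal/mol above the reactant at its lowest located minimum, in electronic energy at ωB97X-D/def2-SVP//B3LYP-D3(BJ)/def2-SVP in the gas phase.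

The two ends of the path need the same scrutiny. What lies between reactant and product? The geometry's own level has a reaction energy of -17.2 kcal/mol between the reactant and the product, each at its lowest located minimum, in electronic energy at B3LYP-D3(BJ)/def2-SVP in the gas phase. The change of basis set brings a reaction energy of -14.4 kcal/mol between the reactant and the product, each at its lowest located minimum, in electronic energy at B3LYP-D3(BJ)/6-31G(d)//B3LYP-D3(BJ)/def2-SVP in the gas phase. The second functional brings a reaction energy of -12.3 kcal/mol between the reactant and the product, each at its lowest located minimum, in electronic energy at M06-2X/6-31G(d)//B3LYP-D3(BJ)/def2-SVP in the gas phase. The third brings a reaction energy of -17.1 kcal/mol between the reactant and the product, each at its lowest located minimum, in electronic energy at ωB97X-D/def2-SVP//B3LYP-D3(BJ)/def2-SVP in the gas phase.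

That leaves the distance of each barrier from the geometry's own level, taken in the same order. For the change of basis set, from B3LYP-D3(BJ)/def2-SVP to B3LYP-D3(BJ)/6-31G(d)//B3LYP-D3(BJ)/def2-SVP the barrier, counted from the reactant at its lowest located minimum, moves by 0.9 kcal/mol, which counts as about the same; both barriers are in electronic energy in the gas phase. For the second functional, from B3LYP-D3(BJ)/def2-SVP to M06-2X/6-31G(d)//B3LYP-D3(BJ)/def2-SVP the barrier, counted from the reactant at its lowest located minimum, rises by 8.4 kcal/mol; both barriers are in electronic energy in the gas phase. For the third, from B3LYP-D3(BJ)/def2-SVP to ωB97X-D/def2-SVP//B3LYP-D3(BJ)/def2-SVP the barrier, counted from the reactant at its lowest located minimum, rises by 8.5 kcal/mol; both barriers are in electronic energy in the gas phase.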